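`CC(=O)[N-:4]/[N+:2](C)=[N:8]/C.CO/[CH:1]=[CH:3]/C>>CO[C@H:1]1[N:8](C)[N:2](C)[N:4](C(C)=O)[C@@H:3]1C`

`C/[N:8]=[N+:2](\C)[N-:4]C(=O)C(F)(F)F.CO/[CH:1]=[CH:3]/C>>CO[C@H:1]1[N:8](C)[N:2](C)[N:4](C(=O)C(F)(F)F)[C@@H:3]1C`

The two reactions shown share their class: either one, taken from left to right as drawn, is a 1,3-dipolar cycloaddition of an azimine to an alkene.

The single change between the two structures lies on N4: the acetyl member carries an acetyl group there, and the trifluoroacetyl member carries a trifluoroacetyl group, with three fluorine atoms in place of the three hydrogen atoms of the acetyl methyl group. On the left-hand side of each reaction stand two molecules. One is a chain of three nitrogen atoms, N8, N2 and N4, with a double bond between N8 and N2, a formal positive charge on N2 and a formal negative charge on N4; N8 and N2 each bear a methyl group. The other is an alkene whose double bond joins C1, which bears a methoxy group, to C3, which bears a methyl group. The right-hand side of each reaction is one molecule, a five-membered ring of the atoms C1, N8, N2, N4 and C3 in that order, and it carries no formal charges. Two bonds form, N8-C1 and N4-C3. N8-N2 drops to a single bond, and C1-C3 drops to a single bond. The changed group sits on N4 on both sides, directly on an atom that gains a new bond: on the left N4 is the charged end of the nitrogen chain, on the right a ring atom bonded to C3. The carbonyl carbon of the group is the atom attached to N4; the fluorine atoms of the trifluoroacetyl member lie further off, on the carbon beyond it.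

For both members the reaction energy is taken between the separate, relaxed molecules of the two sides, right-hand side less left-hand side; reactants and products keep their gas-phase structures, and the solvent model is applied to these in a single-point calculation; lower means further towards the negative; at 1.0 kcal/mol or less apart, two reaction energies are too close to call; what is compared throughout is the electronic reaction energy at B3LYP-D3(BJ)/def2-SVP. For the reaction energy in the gas phase the calculation returns -44.8 kcal/mol for the acetyl member and -45.6 kcal/mol for the trifluoroacetyl member: too close to call, the difference being 0.8 kcal/mol. The acetyl member's reaction energy in a conductor-like polarizable continuum model of toluene amounts to -42.7 kcal/mol, the trifluoroacetyl member's to -41.4 kcal/mol; the two differ by 1.3 kcal/mol, with the acetyl member the lower. On paper, the trifluoroacetyl member's reaction forwards and the acetyl member's backwards add up to an exchange, whose energy is the trifluoroacetyl member's reaction energy less the acetyl member's. The acetyl member's reaction energy shifts by +2.1 kcal/mol between the gas phase and the conductor-like model of toluene; the trifluoroacetyl member's shifts by +4.2 kcal/mol; that takes the difference from -0.8 kcal/mol to +1.3 kcal/mol: a change of 2.1 kcal/mol. The count for this class covers 289 pairs built from 214 reactions: this change of medium shifts a reaction energy by 3.3 kcal/mol and the difference within a pair by 0.5 kcal/mol, median sizes; in eight pairs out of ten the difference changes by at most 0.9 kcal/mol; for the 224 pairs that can be ranked in the gas phase, the ranking in the conductor-like model of toluene is the same in 207, reversed in none and too close to call in 17; this pair is one of the pairs counted for the class. Given a further pair from this class, take the difference in the conductor-like model of toluene to be its value in the gas phase: within 0.9 kcal/mol of that value eight times out of ten; of the 224 ranked pairs the ranking survives in 207; a difference changes by 0.5 kcal/mol in the median, a reaction energy on its own shifts by 3.3 kcal/mol: at least twice as much; the 0.9 kcal/mol reflects how the differences scatter, not how accurate the continuum model is. This pair: a change of 2.1 kcal/mol in the difference, outside the 0.9 kcal/mol that covers eight pairs in ten; the call is too close in the gas phase; in the conductor-like model of toluene the lower reaction energy belongs to the acetyl member.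

How often such an estimate holds was counted on some computed cases of the class; for further cases it may hold less often.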